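Both reactions share the three-atom partner `[CH2:2]=[O+:8][O-:6]`, in which a methylene carbon, C2, is doubly bonded to O8, the oxygen with the formal positive charge, and O8 carries O6, the oxygen with the formal negative charge. The two alkenes differ in one group. In `[CH2:3]=[CH:7]C1CCC1` a cyclobutyl group sits on C7; in `[CH2:3]=[CH:7]c1ccc(C#N)cc1` a 4-cyanophenyl group sits on that carbon. C3, the other alkene carbon, is a bare methylene end in both. The cyclobutyl group is a saturated ring of four carbons. The 4-cyanophenyl group is a phenyl ring with the cyano group at the position opposite its link to the alkene.

The cyclobutyl case is drawn as `[CH2:2]=[O+:8][O-:6].C1CC([CH:7]=[CH2:3])C1>>C1CC([C@@H:7]2[O:6][O:8][CH2:2][CH2:3]2)C1`. C2-C3 forms, O6-C7 forms, and C2-O8 and C3-C7 each drop to a single bond. The product `C1CC([C@H]2CCOO2)C1` holds a five-membered ring with its two oxygens adjacent. The varied group is attached directly to an atom that gains a bond.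

From these structures the forecaster reasoned that the high-lying occupied orbital of the three-atom partner would interact mainly with the empty orbital of the alkene. It reasoned that the cyano group conjugated through the ring would lower that empty orbital. The cyclobutyl ring was thought to offer no conjugation and to raise that orbital slightly. The forecaster concluded that the 4-cyanophenyl member would have the lower barrier, and it guessed a definite size for the gap.

Energies are given in electronic energy at ωB97M-V/def2-TZVP//B3LYP-D3(BJ)/def2-SVP in the gas phase, unless something else is named, and a barrier is counted from the separated molecules. On the order of the two barriers, the blind forecast that the 4-cyanophenyl member would have the lower barrier holds: the barrier in electronic energy above the separated molecules at ωB97M-V/def2-TZVP//B3LYP-D3(BJ)/def2-SVP in the gas phase for the 4-cyanophenyl member, -4.0 kcal/mol, is lower than that for the cyclobutyl member, -2.6 kcal/mol. The blind forecast of 3.0 kcal/mol for the gap by which the 4-cyanophenyl member would lie below the other, both barriers taken in electronic energy above the separated molecules at ωB97M-V/def2-TZVP//B3LYP-D3(BJ)/def2-SVP in the gas phase, came out 1.6 kcal/mol too large, which counts as a hit. As a difference between the members, the barrier in electronic energy above the separated molecules at ωB97M-V/def2-TZVP//B3LYP-D3(BJ)/def2-SVP in the gas phase of the cyclobutyl member lies 1.4 kcal/mol above that of the 4-cyanophenyl member.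

What do the two transition states look like? The charges are IAO charges and the bond orders are of Wiberg's kind, in the IAO basis, at B3LYP-D3(BJ)/def2-SVP. Each member reaches its barrier through an endo transition state. The transition state is early in both members. The two members are about the same in the mean share of their change in bond order that the two forming bonds have made, the charge on C2 and the charge on O6, all at the transition state.

The varied group stands on C7. The bond to ask about next is O6-C7, the new bond at that carbon, and then C2-C3 at the methylene end. In the calculation, at the transition state of the cyclobutyl member, C2-C3 and O6-C7 are about equally far along. How evenly do the two new bonds change in each member? The synchronicity at the transition state of the cyclobutyl member, 0.87, is larger than that at the transition state of the 4-cyanophenyl member, 0.79.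

The alkene carbons carry -0.33 e on C3 at the transition state of the cyclobutyl member and -0.06 e on C7. Their counterparts carry -0.31 e on C3 at the transition state of the 4-cyanophenyl member and -0.08 e on C7.

At the end of the step, the reaction energy in electronic energy between the separate, relaxed molecules of the two sides at ωB97M-V/def2-TZVP//B3LYP-D3(BJ)/def2-SVP in the gas phase for the 4-cyanophenyl member, -70.4 kcal/mol, is higher than that for the cyclobutyl member, -73.1 kcal/mol. For the barrier at the level of the geometries, the barrier in electronic energy above the separated molecules at B3LYP-D3(BJ)/def2-SVP in the gas phase for the cyclobutyl member, -5.7 kcal/mol, is higher than that for the 4-cyanophenyl member, -6.8 kcal/mol.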